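How high is the barrier of this step, and how far does the number differ from level to level?

Start with the drawing: `C[Si](C)(C)Oc1cc[c:3](-[c:4]2[n:7][o:2][c:1](=O)[o:9]2)cn1>>C[Si](C)(C)Oc1cc[c:3]([N:7]=[C:4]=[O:9])cn1.O=[C:1]=[O:2]`. The reactant holds a five-membered ring with a carbonyl group in it, and a pyridine ring hangs on that ring. The pyridine ring also carries a trimethylsilyloxy group. C4 stands between N7 and O9 and bears the pyridine ring through C3, while C1 stands between O2 and O9 and carries the carbonyl oxygen.

As drawn, from left to right, this step is a loss of carbon dioxide from a dioxazolone to an isocyanate (the Lossen type).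

Reading the two sides, C3-C4 breaks and C3-N7 forms, which moves the pyridine ring from C4 to N7. N7-O2 breaks and C1-O9 breaks, and that releases C1 and O2 as carbon dioxide.

The saddle point and the minima on both sides were optimised at B3LYP-D3(BJ)/def2-SVP in the gas phase. Every other level here is a single point on those structures. How high is the saddle point at each level, and how far does each number stand from the one at the geometry's own level?

What follows is electronic energy at B3LYP-D3(BJ)/def2-SVP in the gas phase wherever nothing else is named, with each barrier counted from the reactant at its lowest located minimum.

For this saddle point the calculation finds a barrier of 41.3 kcal/mol in electronic energy above the reactant at its lowest located minimum at B3LYP-D3(BJ)/def2-SVP in the gas phase. The first single point gives a barrier of 40.1 kcal/mol in electronic energy above the reactant at its lowest located minimum at B3LYP-D3(BJ)/6-31G(d)//B3LYP-D3(BJ)/def2-SVP in the gas phase. Next comes a barrier of 46.4 kcal/mol in electronic energy above the reactant at its lowest located minimum at M06-2X/6-311+G(d,p)//B3LYP-D3(BJ)/def2-SVP in the gas phase. The pair to that entry is a barrier of 52.0 kcal/mol in electronic energy above the reactant at its lowest located minimum at M06-2X/6-31G(d)//B3LYP-D3(BJ)/def2-SVP in the gas phase. Then we have a barrier of 42.4 kcal/mol in electronic energy above the reactant at its lowest located minimum at ωB97X-D/6-311+G(d,p)//B3LYP-D3(BJ)/def2-SVP in the gas phase. The last entry is a barrier of 44.4 kcal/mol in electronic energy above the reactant at its lowest located minimum at ωB97M-V/def2-TZVP//B3LYP-D3(BJ)/def2-SVP in the gas phase.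

Now the two ends of the path, the reactant and the separated products. In the same order, the calculation has a reaction energy of -39.5 kcal/mol in electronic energy between the separate, relaxed molecules of the two sides at B3LYP-D3(BJ)/def2-SVP in the gas phase. The first single point gives a reaction energy of -34.4 kcal/mol in electronic energy between the separate, relaxed molecules of the two sides at B3LYP-D3(BJ)/6-31G(d)//B3LYP-D3(BJ)/def2-SVP in the gas phase. Next comes a reaction energy of -39.9 kcal/mol in electronic energy between the separate, relaxed molecules of the two sides at M06-2X/6-311+G(d,p)//B3LYP-D3(BJ)/def2-SVP in the gas phase. Its pair is a reaction energy of -30.8 kcal/mol in electronic energy between the separate, relaxed molecules of the two sides at M06-2X/6-31G(d)//B3LYP-D3(BJ)/def2-SVP in the gas phase. Then we have a reaction energy of -42.7 kcal/mol in electronic energy between the separate, relaxed molecules of the two sides at ωB97X-D/6-311+G(d,p)//B3LYP-D3(BJ)/def2-SVP in the gas phase. The last entry is a reaction energy of -36.2 kcal/mol in electronic energy between the separate, relaxed molecules of the two sides at ωB97M-V/def2-TZVP//B3LYP-D3(BJ)/def2-SVP in the gas phase.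

What remains is the distance of each barrier from the geometry's own level, taken in the same order. To begin, set against B3LYP-D3(BJ)/def2-SVP, B3LYP-D3(BJ)/6-31G(d)//B3LYP-D3(BJ)/def2-SVP lowers the barrier, counted from the reactant at its lowest located minimum, by 1.2 kcal/mol, both in electronic energy in the gas phase. For the next single point, set against B3LYP-D3(BJ)/def2-SVP, M06-2X/6-311+G(d,p)//B3LYP-D3(BJ)/def2-SVP raises the barrier, counted from the reactant at its lowest located minimum, by 5.1 kcal/mol, both in electronic energy in the gas phase. With its pair, set against B3LYP-D3(BJ)/def2-SVP, M06-2X/6-31G(d)//B3LYP-D3(BJ)/def2-SVP raises the barrier, counted from the reactant at its lowest located minimum, by 10.7 kcal/mol, both in electronic energy in the gas phase. Moving on, set against B3LYP-D3(BJ)/def2-SVP, ωB97X-D/6-311+G(d,p)//B3LYP-D3(BJ)/def2-SVP raises the barrier, counted from the reactant at its lowest located minimum, by 1.1 kcal/mol, both in electronic energy in the gas phase. And to close the series, set against B3LYP-D3(BJ)/def2-SVP, ωB97M-V/def2-TZVP//B3LYP-D3(BJ)/def2-SVP raises the barrier, counted from the reactant at its lowest located minimum, by 3.1 kcal/mol, both in electronic energy in the gas phase.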